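`C[C:2]#[N+:3][O-:8].C[C:1](c1ncco1)=[S:4]>>C[C:2]1=[N:3][O:8][C@:1](C)(c2ncco2)[S:4]1`

`C[C:2]#[N+:3][O-:8].CC[C:1](C)=[S:4]>>CC[C@@:1]1(C)[O:8][N:3]=[C:2](C)[S:4]1`

The pair shown is made of two reactions of a single class: each time, from left to right as drawn, a 1,3-dipolar cycloaddition of a nitrile oxide to a thiocarbonyl group.

One group separates the two reactions: on C1 the oxazol-2-yl member carries an oxazol-2-yl ring where the ethyl member carries an ethyl group. The left-hand side of each reaction holds two molecules. One is the nitrile oxide shared by both members, a methyl-bearing C2 triply bonded to N3, with a positive formal charge on N3 and a negative one on O8. The other is a thiocarbonyl compound, with C1 doubly bonded to S4 and bearing a methyl group and the varied group. The right-hand side of each reaction holds one molecule, a neutral ring of five atoms running C1, S4, C2, N3, O8. Two bonds are new there: C2-S4 forms and O8-C1 forms. S4-C1 drops to a single bond, and C2-N3 drops to a double bond. Both formal charges are gone. The changed group sits directly on C1, an atom whose bonds change, on both sides: on the left at the thiocarbonyl carbon, on the right at the ring carbon between O8 and S4. The oxazol-2-yl ring is attached through its carbon between ring nitrogen and ring oxygen, the ethyl group through its methylene carbon.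

Lower means further towards the negative; at 1.0 kcal/mol or less apart, two reaction energies are too close to call; the level B3LYP-D3(BJ)/def2-SVP and electronic energy are common to the four reaction energies; either member's reaction energy is a difference between the separate, relaxed molecules of the two sides: right-hand side less left-hand side; in the solvent model no structure is relaxed again: reactants and products stand as optimised in the gas phase. In the gas phase, -35.2 kcal/mol is computed as the reaction energy of the oxazol-2-yl member, -42.1 kcal/mol as that of the ethyl member; the difference comes to 6.9 kcal/mol, and the lower value belongs to the ethyl member. Taken in a conductor-like polarizable continuum model of acetonitrile, the reaction energy is -32.3 kcal/mol in the oxazol-2-yl member's case and -38.8 kcal/mol in the ethyl member's; the difference comes to 6.5 kcal/mol, and the lower value belongs to the ethyl member. Subtracting the oxazol-2-yl member's reaction energy from the ethyl member's gives the energy of a formal exchange: the ethyl member's reaction forwards, the oxazol-2-yl member's backwards. As the medium changes, the oxazol-2-yl member's reaction energy shifts by +2.9 kcal/mol, the ethyl member's by +3.3 kcal/mol; the difference reads -6.9 kcal/mol in the gas phase and -6.5 kcal/mol in the conductor-like model of acetonitrile and so changes by 0.4 kcal/mol. For 83 counted pairs from 59 reactions of the class, a pair's difference changes by a median of 0.2 kcal/mol, against 2.1 kcal/mol for a reaction energy alone, both as sizes; in eight pairs out of ten the change is 0.9 kcal/mol or less; 55 pairs can be ranked in the gas phase, and in the conductor-like model of acetonitrile the ranking is unchanged in 53, reversed in none and lost, as too close, in 2; this pair was itself counted for the class. On a further pair from this class, take the difference in the conductor-like model of acetonitrile to be its value in the gas phase: within 0.9 kcal/mol of that value eight times out of ten; the lower member stays the lower in 53 of 55 pairs that can be ranked; for a single reaction energy the median shift is 2.1 kcal/mol: at least twice a difference's 0.2 kcal/mol; the counts compare one setting with the other and give no verdict on the continuum model. Held against that rule, this pair's difference changes by 0.4 kcal/mol, within the rule's 0.9 kcal/mol; and the ethyl member keeps the lower reaction energy from the gas phase to the conductor-like model of acetonitrile.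

How often such an estimate holds was counted on some computed cases of the class; for further cases it may hold less often.

On the same geometries the more reliable ωB97M-V/def2-TZVP gives gas-phase reaction energies of -44.0 kcal/mol for the oxazol-2-yl member and -48.5 kcal/mol for the ethyl member.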